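The bonds in play belong to this step: `[Pd+:3]<-1(<-[P:5](c2ccccc2)(CCC[P:4]1(c1ccccc1)c1ccccc1)c1ccccc1)[CH2:6][CH2:1]c1cccc2c1n(C1CCCCC1)nc2-c1ccc(O)cc1>>[PdH+:3]<-1<-2(<-[P:4](c3ccccc3)(CCC[P:5]2(c2ccccc2)c2ccccc2)c2ccccc2)<-[CH:1](c2c3n(nc(-c4ccc(cc4)O)c3ccc2)C2CCCCC2)=[CH2:6]1`. In the drawing Pd3-H1 forms while C1-H1 breaks; C1 joins Pd3 as part of the bound alkene. What happens here is the loss of a beta hydrogen from a cationic palladium alkyl to the metal. The ligands on Pd3 at the start include bis(diphenylphosphino)propane. Its three-carbon chain forms a six-membered ring with P4, P5 and Pd3. Pd3 also holds C6, whose neighbour C1 carries a fused bicyclic aryl group with a cyclohexyl group on nitrogen and a remote hydroxyphenyl group. The neural network potential OrbMol v2 yielded coordinates and energies. At the start H1 and C1 are held by Pd3 in an agostic contact that is not drawn. The system carries a single positive charge, and the counterion was left out.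

Working blind, with the structures, the kind of step and a remark on the starting form before it and no number, the forecaster reasoned that H1 already sat on the metal, leaving little to do beyond sliding it from C1 onto Pd3 while C1 and C6 tightened toward a double bond. No ligand had to leave and the site stood open, which pointed to a small barrier. The chelate held H1 and the alkyl in one plane around the metal, and the positive charge made Pd3 electrophilic, strengthening the agostic contact and helping hydride transfer. The cost seemed to rise somewhat, as H1 was to end opposite the strongly donating P5 and the benzylic agostic start was well stabilised. The fused aryl group on C1 seemed to ease the step by conjugating with the developing double bond and carrying positive charge, its cyclohexyl-bearing neighbour gained relief as C1 flattened, and the hydroxyphenyl group hardly counted. On balance the forecaster placed the saddle point central to slightly late, with Pd3-H1 already near its final hydride length and C1-H1 clearly broken past its agostic value.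

OrbMol v2 approximates ωB97M-V/def2-TZVPD, and a small network trained at that level on similar steps corrected the electronic energies. Zero-point energy is not part of the electronic energies, while a hydrogen moves in this step. Gas-phase electronic energy is meant, measured from the first minimum, where nothing else is named. This step carries an activation barrier of 2.9 kcal/mol in electronic energy and a barrier of 2.5 kcal/mol in free energy (298 K, one atmosphere, low modes treated after Grimme). One initial conformer lies behind the barrier. On the barrier in electronic energy the forecaster named 5.0 kcal/mol, which is 2.1 kcal/mol too high. In one direction, forward or back, the barrier lies near the method's error. The end minus the start is -0.8 kcal/mol in electronic energy, too little to call one the lower. In free energy at 298 K the end lies at -0.3 kcal/mol against the start. Thermal terms stem from the uncorrected potential. The reacting core comes next. In the first minimum C1-H1 is 1.22 Å, at the saddle point 1.66 Å. The guess for C1-H1 in the transition structure, 1.52 Å, came out 0.14 Å too short. Pd3-H1 is 1.58 Å in the transition structure and 1.56 Å in the second minimum. The guess of 1.59 Å for Pd3-H1 in the transition state ended up 0.01 Å too long. In the first minimum Pd3-C1 is 2.31 Å, at the transition state 2.29 Å. Pd3-C6 is 2.04 Å in the first minimum, 2.15 Å in the transition structure and 2.33 Å in the second minimum. C6-C1 is 1.48 Å in the first minimum, 1.41 Å in the transition state and 1.37 Å in the second minimum. The phosphorus atoms complete the picture. Pd3-P5 passes from 2.26 Å in the first minimum to 2.32 Å at the saddle point and to 2.36 Å in the second minimum. At the transition state Pd3-P4 comes to 2.29 Å; it is 2.34 Å in the first minimum and 2.24 Å in the second minimum. At the start C6 stands across Pd3 from P4, at the end the former H1 from P5, and no rearranged form was calculated.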